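The question is what the barrier of the step `Cl[C:7]1=[CH:8]C[CH:9]=[CH:1]1.O=[N+]([O-])[C:6]#[C:4]C(F)(F)F>>O=[N+]([O-])[C:6]1=[C:4](C(F)(F)F)[C@H:9]2C[C@@H:8]1[C:7](Cl)=[CH:1]2` amounts to, given that one saddle point can be quoted in several kinds of energy and from more than one starting point.

C6 of the alkyne carries the nitro group and C4 carries the trifluoromethyl group. The chlorine sits on C7, which is bonded to C8 and C1 in a five-membered ring. C8 and C9 each carry one hydrogen and are linked through the methylene carbon of that ring. C8-C6 and C9-C4 are the two new bonds. C7-C1 rises to a double bond, C8-C7 and C1-C9 drop to single bonds, and C6-C4 drops to a double bond. At the transition state the reacting atoms form a ring of six atoms.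

As drawn, from left to right, this step is a Diels-Alder reaction with an alkyne as the dienophile.

The forecaster reasoned that the nitro group on C6 and the trifluoromethyl group on C4 would make the alkyne very electron-poor. It expected a low-lying empty orbital on the alkyne to interact well with the preorganized ring diene. That pairing should lower the barrier against an unactivated alkyne with the same diene. The forecaster judged that the chlorine on C7 would change the barrier only slightly. The forecaster expected a strongly exothermic step as pi bonds were traded for two new sigma bonds. It thought that the nitro group would regain conjugation with the new double bond. It expected the bicyclic product to trim that gain somewhat.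

For the numbers, unless something else is named, an energy here is an electronic energy at ωB97M-V/def2-TZVP on geometries from B3LYP-D3(BJ)/def2-SVP in the gas phase and a barrier is counted from the separated molecules. The calculation finds a 4.5 kcal/mol barrier at ωB97M-V/def2-TZVP//B3LYP-D3(BJ)/def2-SVP in the gas phase, in electronic energy, above the separated molecules. The blind forecast of 12.0 kcal/mol for the barrier in electronic energy above the separated molecules at ωB97M-V/def2-TZVP//B3LYP-D3(BJ)/def2-SVP in the gas phase lies 7.5 kcal/mol over the calculated value.

Zero-point energy is the vibrational energy that a molecule keeps even in its lowest state, and a bare electronic energy leaves it out. Next comes a 5.6 kcal/mol barrier at ωB97M-V/def2-TZVP//B3LYP-D3(BJ)/def2-SVP in the gas phase, in electronic energy with zero-point energy, above the separated molecules. Behind it stands a 5.3 kcal/mol barrier at ωB97M-V/def2-TZVP//B3LYP-D3(BJ)/def2-SVP in the gas phase, in enthalpy, above the separated molecules. The passage to free energy brings an 18.9 kcal/mol barrier at ωB97M-V/def2-TZVP//B3LYP-D3(BJ)/def2-SVP in the gas phase, in free energy (harmonic, 1 atm), above the separated molecules, and the change of standard state brings a 17.0 kcal/mol barrier at ωB97M-V/def2-TZVP//B3LYP-D3(BJ)/def2-SVP in the gas phase, in free energy (harmonic, 1 M), above the separated molecules. Then the treatment of the low modes yields a 19.7 kcal/mol barrier at ωB97M-V/def2-TZVP//B3LYP-D3(BJ)/def2-SVP in the gas phase, in free energy (low modes after Grimme, 1 atm), above the separated molecules, and the same change of standard state yields a 17.8 kcal/mol barrier at ωB97M-V/def2-TZVP//B3LYP-D3(BJ)/def2-SVP in the gas phase, in free energy (low modes after Grimme, 1 M), above the separated molecules.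

The count can also begin at the complex that the two partners form, the minimum at the reactant end of the path. From that zero the saddle point stands at a 10.6 kcal/mol barrier at ωB97M-V/def2-TZVP//B3LYP-D3(BJ)/def2-SVP in the gas phase, in electronic energy, above the complex of the two partners. The same zero carries a 12.2 kcal/mol barrier at ωB97M-V/def2-TZVP//B3LYP-D3(BJ)/def2-SVP in the gas phase, in free energy (low modes after Grimme, 1 atm), above the complex of the two partners.

The path ends at the product `O=[N+]([O-])C1=C(C(F)(F)F)[C@@H]2C=C(Cl)[C@H]1C2`. The step shows a reaction energy of -48.0 kcal/mol at B3LYP-D3(BJ)/def2-SVP in the gas phase, in electronic energy, between the minima at the two ends of the path. It has a reaction energy of -51.2 kcal/mol at ωB97M-V/def2-TZVP//B3LYP-D3(BJ)/def2-SVP in the gas phase, in electronic energy, between the minima at the two ends of the path. It also has a reaction energy of -57.6 kcal/mol at ωB97M-V/def2-TZVP//B3LYP-D3(BJ)/def2-SVP in the gas phase, in electronic energy, between the separate, relaxed molecules of the two sides. The blind forecast of -52.0 kcal/mol for the reaction energy in electronic energy between the separate, relaxed molecules of the two sides at ωB97M-V/def2-TZVP//B3LYP-D3(BJ)/def2-SVP in the gas phase lies 5.6 kcal/mol over the calculated value.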